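Let me read the drawing. The hydroxymethyl member runs `Fc1ccc([N:2]=[N+:9]=[N-:1])cc1.OC[C:6]#[CH:8]>>OC[c:6]1[n:1][n:9][n:2](-c2ccc(F)cc2)[cH:8]1`. The methyl member runs `Fc1ccc([N:2]=[N+:9]=[N-:1])cc1.C[C:6]#[CH:8]>>C[c:6]1[n:1][n:9][n:2](-c2ccc(F)cc2)[cH:8]1`. Both start from the same azide, `[N-:1]=[N+:9]=[N:2]c1ccc(F)cc1`. Its terminal nitrogen is N1, its central nitrogen is N9, and N2 carries the fluorophenyl ring. The alkyne ends in C8, which bears the hydrogen, and C6, which bears the group that varies. Two bonds form: N1-C6 and N2-C8. The product ring holds five atoms, with N1, N9, N2, C8 and C6 all in it. I commit to that picture. The varied group sits directly on C6, an atom that gains a bond. One group is a plain methyl. The other carries a hydroxyl, with the oxygen on the carbon bound to C6.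

From the structures alone one would expect two groups of nearly the same size to behave alike. The forecaster reasoned that the oxygen would pull weakly on the alkyne by induction and make it a slightly poorer partner. It reasoned that the hydroxyl could lean toward the azide terminus for a weak contact with a nitrogen lone pair. The forecaster judged that this contact would slightly outweigh the pull. The forecaster concluded that the two barriers would be the same with a slight gap between them.

For the energies, here the level is ωB97M-V/def2-TZVP//B3LYP-D3(BJ)/def2-SVP in the gas phase, energies are told in electronic energy and a barrier is measured from the separated molecules, save where something else is named. On the order of the two barriers: the blind forecast that the two barriers would come out about the same does not hold: the barrier in electronic energy above the separated molecules at ωB97M-V/def2-TZVP//B3LYP-D3(BJ)/def2-SVP in the gas phase for the hydroxymethyl member, 18.6 kcal/mol, is lower than that for the methyl member, 20.9 kcal/mol. As for the size of the gap, the blind forecast of 0.5 kcal/mol for the gap between the two barriers in electronic energy above the separated molecules at ωB97M-V/def2-TZVP//B3LYP-D3(BJ)/def2-SVP in the gas phase came out 1.8 kcal/mol too small. Taking the methyl member as my reference, the barrier in electronic energy above the separated molecules at ωB97M-V/def2-TZVP//B3LYP-D3(BJ)/def2-SVP in the gas phase of the hydroxymethyl member lies 2.3 kcal/mol below that of the methyl member.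

Next I look at each transition state. Charges are IAO charges and bond orders are Wiberg bond orders in the IAO basis, at B3LYP-D3(BJ)/def2-SVP. The varied group stands on C6. The bond to ask about now is N1-C6, and beside it N2-C8. How far has each come in the hydroxymethyl member? N1-C6 and N2-C8 are about equally far along at the transition state of the hydroxymethyl member. And in the methyl member? N1-C6 and N2-C8 are about equally far along at the transition state of the methyl member. Where on the path do these saddle points stand? The transition state is early in both members.

Now the atom that carries the change. At C6 I compare the two members directly: the charge on C6 at the transition state of the methyl member, -0.02 e, is more positive than that at the transition state of the hydroxymethyl member, -0.05 e. Now the remaining reacting atoms and the progress of the two new bonds: the two members are about the same in the mean share of their change in bond order that the two forming bonds have made, the charge on N2, the charge on N1, the charge on C8 and the synchronicity, all at the transition state. Then I go to the end of the step, where the ring stands finished: the reaction energy in electronic energy between the separate, relaxed molecules of the two sides at ωB97M-V/def2-TZVP//B3LYP-D3(BJ)/def2-SVP in the gas phase for the methyl member, -71.1 kcal/mol, is higher than that for the hydroxymethyl member, -73.6 kcal/mol. One more pair of barriers belongs here: the barrier in electronic energy above the separated molecules at B3LYP-D3(BJ)/def2-SVP in the gas phase for the methyl member, 15.2 kcal/mol, is higher than that for the hydroxymethyl member, 12.0 kcal/mol.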